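Question: in `COCC1([S@@H+:5][Si-:1](C)C)CC1>>COCC1([S:5][SiH:1](C)C)CC1`, with Si1-H5 to be made and S5-H5 to be broken, what do the two structures contain, and what does the calculation give for the barrier of this step?

As drawn, from left to right, this step is a shift of a hydrogen from sulfur to silicon in the Lewis adduct of a silylene with a single thiol molecule, the second half of the insertion into the S-H bond, computed in the gas phase.

The reactant `COCC1([SH+:5][Si-:1](C)C)CC1` is neutral overall and has two formal charges on neighbouring atoms: S5 bears the plus charge and Si1 the minus charge. S5 carries three bonds, to H5, to Si1 and to a carbon of a three-membered carbocycle. That ring carbon also bears a methoxymethyl group, and the other two ring atoms are methylene carbons. Si1 carries three bonds, to S5 and to two methyl groups. H5 is the only hydrogen on S5 in the reactant, and Si1 bears none there. In the product `COCC1([S:5][SiH:1](C)C)CC1`, the former H5 stands on Si1, which carries four bonds: to the former H5, to S5 and to the two methyl groups. S5 carries two bonds, to Si1 and to the ring carbon, and both atoms are formally neutral.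

As its zero a barrier has the reactant at its lowest located minimum; no structure was relaxed in a solvent model: each such model acts on the gas-phase geometries as they are; one level serves throughout, B3LYP-D3(BJ)/def2-SVP, and the energies are electronic.

For this step a barrier of 9.9 kcal/mol in the gas phase stands beside one of 11.9 kcal/mol in a conductor-like polarizable continuum model of toluene: a change of +2.0 kcal/mol.

Looking at all 141 counted steps of this class, the median of the shifts is +2.0 kcal/mol, and +1.5 kcal/mol to +2.4 kcal/mol is the span of eight in ten; this step, itself counted, lies within that span.

As for a further step of this class, the barrier in the gas phase plus 2.0 kcal/mol serves as the estimate of the one in the conductor-like model of toluene, the margin being 0.5 kcal/mol (so far does the span reach from its median); that margin is on the change of medium alone.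

Put to this step, the rule gives 9.9 kcal/mol plus 2.0 kcal/mol, or 11.9 kcal/mol: to the tenth the barrier computed in the conductor-like model of toluene; with nothing added the gap would be 2.0 kcal/mol.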